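Let us put `CC(=O)/[CH:9]=[CH:8]/[O:7][CH2:6]/[CH:1]=[CH:3]\C` on the board and read it as drawn. O7 is an ether oxygen with a different neighbour on each side. One is C8, a vinylic carbon doubly bonded to C9, and C9 carries the acetyl group. The other is the methylene carbon C6, which is joined to C1, and C1 is doubly bonded to C3, which bears a methyl group. So we have an allyl vinyl ether, with a ketone at one end of the chain and a methyl group at the other.

Now the product, `CC(=O)[C@H:9]([C@@H:3](C)[CH:1]=[CH2:6])[CH:8]=[O:7]`. C9-C3 forms and O7-C6 breaks. C8-O7 rises to a double bond, giving the aldehyde, and C6-C1 rises to a double bond, giving the terminal vinyl group. C9-C8 drops to a single bond, and C1-C3 drops to a single bond. C9 and C3 both become stereocentres. At the saddle point the reacting atoms form a ring of six atoms, and the optimised structure is a boat, with the acetyl carbonyl group s-trans to the reacting C9-C8 double bond.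

How high is the climb to that boat, and how does the answer depend on the level we ask? Before any energy we fix our convention: the level is B3LYP-D3(BJ)/def2-SVP in the gas phase and the energies are given in electronic energy, unless something else is named; a barrier is counted from the reactant at its lowest located minimum. Every other level we write down is a single point on those same optimised structures.

We take the shifts one level at a time. For the first change of level, in electronic energy in the gas phase, the change from B3LYP-D3(BJ)/def2-SVP to M06-2X/6-31G(d)//B3LYP-D3(BJ)/def2-SVP raises the barrier, counted from the reactant at its lowest located minimum, by 8.8 kcal/mol. Next on the board, in electronic energy in the gas phase, the change from B3LYP-D3(BJ)/def2-SVP to PBE0-D3(BJ)/def2-SVP//B3LYP-D3(BJ)/def2-SVP raises the barrier, counted from the reactant at its lowest located minimum, by 4.3 kcal/mol. For the third, in electronic energy in the gas phase, the change from B3LYP-D3(BJ)/def2-SVP to ωB97M-V/def2-TZVP//B3LYP-D3(BJ)/def2-SVP raises the barrier, counted from the reactant at its lowest located minimum, by 6.4 kcal/mol.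

What are the barriers themselves? Written out in a row, on the geometries optimised at B3LYP-D3(BJ)/def2-SVP, the saddle point's and those of the minima on both sides, the barrier in electronic energy above the reactant at its lowest located minimum in the gas phase comes to 30.6 kcal/mol at B3LYP-D3(BJ)/def2-SVP, 39.4 kcal/mol at M06-2X/6-31G(d), 34.9 kcal/mol at PBE0-D3(BJ)/def2-SVP and 37.1 kcal/mol at ωB97M-V/def2-TZVP.

And where does the aldehyde end up relative to the ether? At the geometry's own level the calculation gives a -9.0 kcal/mol reaction energy in electronic energy between the separate, relaxed molecules of the two sides at B3LYP-D3(BJ)/def2-SVP in the gas phase. The next entry is a -10.0 kcal/mol reaction energy in electronic energy between the separate, relaxed molecules of the two sides at M06-2X/6-31G(d)//B3LYP-D3(BJ)/def2-SVP in the gas phase. Then we have a -9.8 kcal/mol reaction energy in electronic energy between the separate, relaxed molecules of the two sides at PBE0-D3(BJ)/def2-SVP//B3LYP-D3(BJ)/def2-SVP in the gas phase. The row closes with a -11.7 kcal/mol reaction energy in electronic energy between the separate, relaxed molecules of the two sides at ωB97M-V/def2-TZVP//B3LYP-D3(BJ)/def2-SVP in the gas phase.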